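`COC(=O)[C:5]1=[C:6](OC(F)(F)F)[C@@H:1]2[CH:7]=[CH:3][C@H:2]1[CH2:11][CH2:9]2`

A methyl ester group sits on C5 and a trifluoromethoxy group on C6, the two ends of one ring double bond, in the reaction `COC(=O)[C:5]1=[C:6](OC(F)(F)F)[C@@H:1]2[CH:7]=[CH:3][C@H:2]1[CH2:11][CH2:9]2>>COC(=O)[c:5]1[c:6](OC(F)(F)F)[cH:1][cH:7][cH:3][cH:2]1.[CH2:11]=[CH2:9]`. The step drawn here, read from left to right, is a retro-Diels-Alder loss of an alkene from a bicyclooctadiene to an arene.

The ester is joined to C5 through its carbonyl carbon, and the trifluoromethoxy group is joined to C6 through its oxygen. C1 and C2 are the bridgeheads of the reactant, and each carries one hydrogen. Three bridges of two carbons join them. One bridge is the substituted C6-C5 double bond, with C6 bonded to C1 and C5 bonded to C2. Another is the C7-C3 double bond, with C7 bonded to C1 and C3 bonded to C2; C7 and C3 each carry one hydrogen and no other group. The third bridge is saturated: C9 is bonded to C1, C11 is bonded to C2, and C11-C9 is a single bond between two methylene carbons.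

Two bonds break, C1-C9 and C2-C11, and both join a bridgehead to the saturated bridge. C11-C9 rises to a double bond, and those two carbons make up the ethene `C=C`. C1-C6, C1-C7, C5-C2 and C2-C3 each gain double-bond character. C6-C5 and C3-C7, drawn as double bonds in the reactant, become ring bonds of the arene `COC(=O)[c:5]1[cH:2][cH:3][cH:7][cH:1][c:6]1OC(F)(F)F`. Its new benzene ring holds C1, C7, C3, C2, C5 and C6, with the ester and the trifluoromethoxy group on neighbouring carbons and one hydrogen on each of the other four.

Both barriers count from the reactant at its lowest located minimum, at B3LYP-D3(BJ)/def2-SVP in the gas phase, with geometries and harmonic frequencies of that level; in this class one molecule passes through the saddle point. Vibrations keep half a quantum each even at absolute zero: the zero-point energy; its change on the way to the saddle point goes into the barrier. The barrier goes from 29.2 kcal/mol in electronic energy to 26.4 kcal/mol with zero-point energy: by -2.8 kcal/mol. In the 113 reactions counted for this class the median correction is -2.7 kcal/mol, four in five from -3.0 kcal/mol to -2.5 kcal/mol. For a further reaction of the class: its electronic barrier less 2.7 kcal/mol, margin 0.3 kcal/mol: enough in at least four of five counted reactions. 29.2 kcal/mol less 2.7 kcal/mol leaves 26.5 kcal/mol; computed: 26.4 kcal/mol; the gap, 0.1 kcal/mol, lies inside the margin.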